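`CC[C@@H:8](CC#N)[C:5](=O)[CH:2]=[N+:9]=[N-:6]>>CC[C@@H:8](CC#N)[CH:2]=[C:5]=O.[N:9]#[N:6]`

`CC[C@@H:8](Cc1ccccc1)[C:5](=O)[CH:2]=[N+:9]=[N-:6]>>CC[C@@H:8](Cc1ccccc1)[CH:2]=[C:5]=O.[N:9]#[N:6]`

The two reactions shown share their class: either one, taken from left to right as drawn, is a Wolff rearrangement.

One group separates the two reactions: the cyanomethyl member has a cyanomethyl group on C8, and the benzyl member has a benzyl group there.

Left-hand side: one molecule, a diazo ketone. C8 carries an ethyl group, a hydrogen, the varied group and the carbonyl carbon C5. C5 is joined to C2, which bears a hydrogen and the diazo group, with a positive charge on N9 and a negative charge on the terminal N6.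

Right-hand side: two molecules, a ketene and dinitrogen. The ketene runs from C8 through C2 and C5 to the oxygen. Dinitrogen is made of N9 and N6 and carries no formal charges.

New on the right in both members: the C8-C2 bond. Gone from the left: C8-C5 and C2-N9. C5-C2, single on the left, rises to a double bond. N9-N6, double on the left, is drawn triple on the right.

Position of the varied group: directly on C8 on both sides, an atom whose bonds change. None of the group's own bonds changes. Inside the group, a methylene stands between C8 and the cyano group in the cyanomethyl member, and between C8 and the phenyl ring in the benzyl member.

The four numbers rest on the structures optimised at B3LYP-D3(BJ)/def2-SVP; either member's reaction energy is a difference between the separate, relaxed molecules of the two sides: right-hand side less left-hand side; gas phase and electronic energy are common to the four reaction energies; lower means further towards the negative; at 1.0 kcal/mol or less apart, two reaction energies are too close to call.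

At B3LYP-D3(BJ)/def2-SVP, -22.0 kcal/mol is computed as the reaction energy of the cyanomethyl member, -20.4 kcal/mol as that of the benzyl member, so that the cyanomethyl member lies 1.6 kcal/mol lower.

The reaction energies at ωB97M-V/def2-TZVP are -33.0 kcal/mol (the cyanomethyl member) and -31.3 kcal/mol (the benzyl member); the two differ by 1.7 kcal/mol, with the cyanomethyl member the lower.

Run the benzyl member's reaction forwards and the cyanomethyl member's backwards, on paper: the energy of that exchange is the benzyl member's reaction energy less the cyanomethyl member's.

The step from B3LYP-D3(BJ)/def2-SVP to ωB97M-V/def2-TZVP changes the reaction energy of the cyanomethyl member by -11.0 kcal/mol and that of the benzyl member by -10.9 kcal/mol: the difference goes from +1.6 kcal/mol to +1.7 kcal/mol, a change of 0.1 kcal/mol.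

For this class the count runs over 135 pairs, which draw on 108 reactions: signs aside, the median is 11.5 kcal/mol for a reaction energy's shift and 0.3 kcal/mol for a difference's change, and 0.9 kcal/mol bounds the change in eight pairs out of ten; a lower member can be named at B3LYP-D3(BJ)/def2-SVP in 63 pairs: at ωB97M-V/def2-TZVP the same member is lower in 55, the other in none, and the call is too close in 8; the pairs counted for the class include this pair.

If a further pair from the class is to be judged, take the difference as it stands at B3LYP-D3(BJ)/def2-SVP and use that value at ωB97M-V/def2-TZVP: eight pairs out of ten stay within 0.9 kcal/mol; the ranking is kept in 55 of 63 ranked pairs; for a single reaction energy the median shift is 11.5 kcal/mol: at least twice a difference's 0.3 kcal/mol; the counts compare one setting with the other and give no verdict on either level.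

Held against that rule, this pair's difference changes by 0.1 kcal/mol, within the rule's 0.9 kcal/mol; and the cyanomethyl member keeps the lower reaction energy from B3LYP-D3(BJ)/def2-SVP to ωB97M-V/def2-TZVP.

How often such an estimate holds was counted on some computed cases of the class; for further cases it may hold less often.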